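In `C[C:8](=[CH2:7])[CH-:2][N+:4]#[C:1]C(F)(F)F>>C[C:8]1=[CH:2][N:4]=[C:1](C(F)(F)F)[CH2:7]1` the one bond that has to be made is C1-C7, and none is drawn as breaking. C1 carries the trifluoromethyl group and stands bonded to N4; C7 is the methylene end of the double bond to C8, and C8 carries the methyl group. As drawn, C8-C7 drops to a single bond, C1-N4 drops from a triple to a double bond and C2-C8 rises to a double bond. The formal charges on C2 and N4 in the reactant `C=C(C)[CH-][N+]#CC(F)(F)F` are gone in the product `CC1=CN=C(C(F)(F)F)C1`. That product is a five-membered ring. The step drawn here, read from left to right, is a 1,5-electrocyclisation of a C-vinyl nitrile ylide.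

Two questions stand open. How high does the saddle point of this step lie above the reactant? And once "the barrier" is quoted, which number is meant, when one and the same saddle point can be given in several kinds of energy? The answer starts from a convention. Read every energy as electronic energy at ωB97M-V/def2-TZVP on geometries from B3LYP-D3(BJ)/def2-SVP in the gas phase unless the sentence names something else, and every barrier as measured from the reactant at its lowest located minimum.

On that footing the calculation finds a 13.3 kcal/mol barrier at ωB97M-V/def2-TZVP//B3LYP-D3(BJ)/def2-SVP in the gas phase, in electronic energy, above the reactant at its lowest located minimum. This is the starting number, and the other kinds of energy are reached from it one term at a time. Zero-point energy is the vibrational energy that a molecule retains in its lowest vibrational state. With that term in place, the step has a 12.7 kcal/mol barrier at ωB97M-V/def2-TZVP//B3LYP-D3(BJ)/def2-SVP in the gas phase, in electronic energy with zero-point energy, above the reactant at its lowest located minimum. Put as a shift, the barrier, counted from the reactant at its lowest located minimum, moves by 0.6 kcal/mol, which counts as about the same, when electronic energy with zero-point energy takes the place of electronic energy at B3LYP-D3(BJ)/def2-SVP in the gas phase.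

Enthalpy comes next, with a 12.3 kcal/mol barrier at ωB97M-V/def2-TZVP//B3LYP-D3(BJ)/def2-SVP in the gas phase, in enthalpy, above the reactant at its lowest located minimum. Free energy in its harmonic form comes to a 13.2 kcal/mol barrier at ωB97M-V/def2-TZVP//B3LYP-D3(BJ)/def2-SVP in the gas phase, in free energy (harmonic, 1 atm), above the reactant at its lowest located minimum. For the shift, the barrier, counted from the reactant at its lowest located minimum, moves by 0.1 kcal/mol, which counts as about the same, when free energy (harmonic, 1 atm) takes the place of electronic energy at B3LYP-D3(BJ)/def2-SVP in the gas phase. The treatment of the low modes is the next choice, and the form after Grimme gives a 13.1 kcal/mol barrier at ωB97M-V/def2-TZVP//B3LYP-D3(BJ)/def2-SVP in the gas phase, in free energy (low modes after Grimme, 1 atm), above the reactant at its lowest located minimum. A change of standard state keeps the harmonic treatment in place and gives a 13.2 kcal/mol barrier at ωB97M-V/def2-TZVP//B3LYP-D3(BJ)/def2-SVP in the gas phase, in free energy (harmonic, 1 M), above the reactant at its lowest located minimum. With both choices made, the step has a 13.1 kcal/mol barrier at ωB97M-V/def2-TZVP//B3LYP-D3(BJ)/def2-SVP in the gas phase, in free energy (low modes after Grimme, 1 M), above the reactant at its lowest located minimum.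

Where does the step lead? The step ends with a -51.4 kcal/mol reaction energy at ωB97M-V/def2-TZVP//B3LYP-D3(BJ)/def2-SVP in the gas phase, in electronic energy, between the minima at the two ends of the path. It also shows a -44.6 kcal/mol reaction energy at B3LYP-D3(BJ)/def2-SVP in the gas phase, in electronic energy, between the minima at the two ends of the path.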